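Two bonds have to be made in `[CH:9]#[N+:5][O-:6].c1coc([CH:3]=[O:4])n1>>c1coc([C@H:3]2[O:6][N:5]=[CH:9][O:4]2)n1`: C9-O4 and O6-C3. Nothing has to break outright, yet O4-C3 drops to a single bond, and C9-N5, drawn triple on the left, is drawn double on the right. The atoms C3, O6, N5, C9 and O4 end up in a ring of five atoms. As drawn, from left to right, this step is a 1,3-dipolar cycloaddition of a nitrile oxide to a carbonyl group.

What has to be known before anyone can say how hard this step is? How high does the saddle point stand, in which kind of energy, and counted from where? A figure means nothing until its terms are fixed. Fix them, then: the level is ωB97M-V/def2-TZVP//B3LYP-D3(BJ)/def2-SVP in the gas phase and the energies are given in electronic energy, unless something else is named; a barrier is counted from the separated molecules. On that footing the calculation finds a barrier in electronic energy above the separated molecules at ωB97M-V/def2-TZVP//B3LYP-D3(BJ)/def2-SVP in the gas phase that comes to 15.2 kcal/mol.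

Does that figure survive once the nuclei are allowed to vibrate? With zero-point motion admitted, the saddle point carries a barrier in electronic energy with zero-point energy above the separated molecules at ωB97M-V/def2-TZVP//B3LYP-D3(BJ)/def2-SVP in the gas phase that comes to 16.7 kcal/mol. Enthalpy is the next thing to check, and it brings a barrier in enthalpy above the separated molecules at ωB97M-V/def2-TZVP//B3LYP-D3(BJ)/def2-SVP in the gas phase that comes to 15.6 kcal/mol. And free energy? The harmonic treatment yields a barrier in free energy (harmonic, 1 atm) above the separated molecules at ωB97M-V/def2-TZVP//B3LYP-D3(BJ)/def2-SVP in the gas phase that comes to 27.5 kcal/mol. Does the handling of the low modes matter? Treated after Grimme, they give a barrier in free energy (low modes after Grimme, 1 atm) above the separated molecules at ωB97M-V/def2-TZVP//B3LYP-D3(BJ)/def2-SVP in the gas phase that comes to 28.0 kcal/mol.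

The reference state still needs examining. The standard state of a free energy for dissolved molecules is the agreed reference concentration at which each species is counted. Moving the harmonic figure to that reference gives a barrier in free energy (harmonic, 1 M) above the separated molecules at ωB97M-V/def2-TZVP//B3LYP-D3(BJ)/def2-SVP in the gas phase that comes to 25.7 kcal/mol. The Grimme treatment, moved likewise, gives a barrier in free energy (low modes after Grimme, 1 M) above the separated molecules at ωB97M-V/def2-TZVP//B3LYP-D3(BJ)/def2-SVP in the gas phase that comes to 26.1 kcal/mol.

One assumption remains: where does the count begin? The partners can start apart or from the complex they form. Counted from that complex, the calculation arrives at a barrier in electronic energy above the complex of the two partners at ωB97M-V/def2-TZVP//B3LYP-D3(BJ)/def2-SVP in the gas phase that comes to 18.8 kcal/mol. In free energy the same zero gives a barrier in free energy (harmonic, 1 atm) above the complex of the two partners at ωB97M-V/def2-TZVP//B3LYP-D3(BJ)/def2-SVP in the gas phase that comes to 21.9 kcal/mol. How far apart do the two zeros lie? Counted from the complex of the two partners the barrier in electronic energy at B3LYP-D3(BJ)/def2-SVP in the gas phase is 5.2 kcal/mol higher than counted from the separated molecules. Keep basis-set superposition in mind: with a double-zeta basis, partners that sit close use each other's basis functions, so the complex and the saddle point both come out a few kcal/mol too low relative to the separated molecules.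

Where does the step lead? The path has a reaction energy of -22.6 kcal/mol in electronic energy between the minima at the two ends of the path at B3LYP-D3(BJ)/def2-SVP in the gas phase. The step shows a reaction energy of -32.3 kcal/mol in electronic energy between the minima at the two ends of the path at ωB97M-V/def2-TZVP//B3LYP-D3(BJ)/def2-SVP in the gas phase.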